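Two bonds are at stake in `[F-:8].C#C[CH2:9][N+:4](C)(C)C>>C#C[CH2:9][F:8].C[N:4](C)C`: F8-C9 forms and C9-N4 breaks. Everything else in the drawing stays as it is. On the left stand two charged partners. One is the bare fluoride anion, `[F-:8]`, with F8 as its one atom. The other is the cation `C#C[CH2:9][N+:4](C)(C)C`, where N4 carries the positive charge and four carbon substituents: three methyl groups and the methylene carbon C9. C9 in turn is attached to the carbon-carbon triple bond, and that triple bond is drawn unchanged on both sides. On the right stand two neutral molecules. In `C#C[CH2:9][F:8]` the fluorine has taken the place of the nitrogen on C9, and `C[N:4](C)C` is the amine that leaves, N4 with its three methyl groups. So the two opposite charges of the left side are gone on the right side.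

The step drawn here, read from left to right, is a bimolecular nucleophilic substitution at an onium salt by an anion.

Anyone planning to run this wants three things settled: where on the way the transition state lies, how far the two bonds have changed there, and how high it stands. The atom to watch is C9, the one carbon whose bonds change: it starts out bonded to N4 and has to end up bonded to F8.

A word on the numbers: unless the sentence names something else, read every energy as electronic energy at B3LYP-D3(BJ)/ma-def2-SVP (with p functions on hydrogen) in a conductor-like polarizable continuum model of acetonitrile and every barrier as measured from the complex of the two partners; the geometries were optimised in that medium too. Likewise, by bond order is meant the Wiberg bond order in the IAO basis, by charge the IAO charge.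

For C9 and its two neighbours F8 and N4, at 23% of the stretch of the path in which the bonds change, the electronic energy at B3LYP-D3(BJ)/ma-def2-SVP (with p functions on hydrogen) in a conductor-like polarizable continuum model of acetonitrile is 21.2 kcal/mol above the complex of the two partners, with F8-C9 at 2.17 Å (bond order 0.13), C9-N4 at 1.85 Å (0.67).

Where on the way from C9-N4 to F8-C9 does the transition state lie? In the calculation, the transition state lies at 54% of the stretch of the path in which the bonds change.

How far have F8-C9 and C9-N4 changed at that transition state? At the transition state the two forming and breaking bonds stand, on average, at 51% of their change in bond order; under 40% counts as early and over 60% as late, so it is central; the per cent of the stretch measures something else, the place on the way.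

How high is the transition state that hands C9 from N4 to F8? The step carries a barrier of 28.5 kcal/mol in electronic energy above the complex of the two partners at B3LYP-D3(BJ)/ma-def2-SVP (with p functions on hydrogen) in a conductor-like polarizable continuum model of acetonitrile. Beside it stands a barrier of 30.2 kcal/mol in electronic energy above the complex of the two partners at ωB97M-V/def2-TZVP//B3LYP-D3(BJ)/ma-def2-SVP (with p functions on hydrogen) in a conductor-like polarizable continuum model of acetonitrile.

Then, around C9, at 94% of the stretch of the path in which the bonds change, the electronic energy at B3LYP-D3(BJ)/ma-def2-SVP (with p functions on hydrogen) in a conductor-like polarizable continuum model of acetonitrile is 17.6 kcal/mol above the complex of the two partners, with F8-C9 at 1.50 Å (bond order 0.74), C9-N4 at 2.47 Å (0.08).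

The path goes on beyond the point at 94% of that stretch: the energy there is still 5.5 kcal/mol above the minimum at the product end of the path. The calculation gives the step a reaction energy of 12.1 kcal/mol in electronic energy between the minima at the two ends of the path at B3LYP-D3(BJ)/ma-def2-SVP (with p functions on hydrogen) in a conductor-like polarizable continuum model of acetonitrile.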